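Notes to self, azide plus acrylamide cycloaddition. Start at the reactant end, where the two molecules are still separate species and every bond is as drawn. The azide is `N#CC[N:2]=[N+:8]=[N-:3]`: N2 carries the cyanomethyl group, N8 is the central nitrogen with the formal positive charge, and N3 is the terminal nitrogen with the formal negative charge. The alkene is `CNC(=O)[CH:1]=[CH2:5]`: C1 is the carbon attached to the amide carbonyl, and C5 is the terminal methylene carbon. The product is `CNC(=O)[C@@H:1]1[N:3]=[N:8][N:2](CC#N)[CH2:5]1`, a five-membered ring made of C1, N3, N8, N2 and C5.

Reading the drawings against each other gives the bookkeeping. Two bonds form: N2-C5 is a new bond, and N3-C1 is a new bond. This fixes the regiochemistry: the substituted nitrogen ends up on the methylene carbon, and the terminal nitrogen ends up on the carbon next to the amide. C5-C1 drops to a single bond. N2-N8 drops to a single bond as well. The formal charges on N8 and N3 are gone in the product. At the transition state the reacting atoms form a ring of five atoms, and the amide carbonyl is s-cis to the reacting C5-C1 double bond.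

Questions to carry along the path. How long are the two forming bonds at each stop, and what are their bond orders? Where on the path does the transition state lie? How high is the barrier? Do the bonds change in one go or in separate phases?

Conventions before any number goes down. For the energies, unless something else is named, an energy here is an electronic energy at B3LYP-D3(BJ)/def2-SVP in the gas phase, and a barrier is counted from the complex of the two partners. For the bonding, the bond orders are of Wiberg's kind, in the IAO basis.

Now the stops. On the way up, the things to look at are the two nitrogen-carbon distances across the gap between the partners, and the energy that goes with them. In the calculation, at 26% of the stretch of the path in which the bonds change the electronic energy at B3LYP-D3(BJ)/def2-SVP in the gas phase is 17.7 kcal/mol above the complex of the two partners, with N2-C5 at 2.24 Å (bond order 0.19), N3-C1 at 2.44 Å (0.13).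

Next thing to locate is the top. According to the computed path, the transition state comes at 45% of the stretch of the path in which the bonds change. As a verdict on its position, judged by how far the bond changes have come, the transition state is early. The climb itself comes out as a barrier of 21.0 kcal/mol in electronic energy above the complex of the two partners at B3LYP-D3(BJ)/def2-SVP in the gas phase. A single-point energy on the same geometry gives a barrier of 23.7 kcal/mol in electronic energy above the complex of the two partners at ωB97M-V/def2-TZVP//B3LYP-D3(BJ)/def2-SVP in the gas phase.

Then the question of how each new bond progresses. For one of them, N2-C5 reaches half of its change at 50% of the stretch of the path in which the bonds change. For the other, N3-C1 reaches half of its change at 58% of that stretch. On the overall form of the bond changes, along the path the bonds change in one stage.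

Finally the product end. What to check there is whether the two ring-closing distances look like ordinary nitrogen-carbon single bonds, and where the energy stands relative to the starting complex. The optimised path shows that at 98% of the stretch of the path in which the bonds change the electronic energy at B3LYP-D3(BJ)/def2-SVP in the gas phase is 9.7 kcal/mol below the complex of the two partners, with N2-C5 at 1.51 Å (bond order 0.94), N3-C1 at 1.62 Å (0.89).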